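Which bonds have to be made and broken in `FC(F)[C:7]#[N+:1][S-:4].C[C:8](C)=[CH:6]OC(F)(F)F>>C[C:8]1(C)[S:4][N:1]=[C:7](C(F)F)[C@H:6]1OC(F)(F)F`?

The step drawn here, read from left to right, is a 1,3-dipolar cycloaddition of a nitrile sulfide to an alkene.

Two bonds form, C7-C6 and S4-C8. No bond breaks. C7-N1 drops from a triple bond to a double bond, and C6-C8 drops to a single bond. The sulfur-nitrogen bond is drawn single on both sides.

What does each molecule bring to these bonds?

The nitrile sulfide is `FC(F)[C:7]#[N+:1][S-:4]`. Its reacting chain runs C7, N1, S4: C7 is triply bonded to N1, and N1 is singly bonded to S4. N1 has a formal plus charge and S4 a formal minus charge. C7 also carries a difluoromethyl group.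

The alkene is `C[C:8](C)=[CH:6]OC(F)(F)F`. Its double bond joins C6 and C8. C8 carries two methyl groups. C6 carries one hydrogen and a trifluoromethoxy group, attached through its oxygen. Neither this group nor the difluoromethyl group changes a bond in this step.

Which end of the chain meets which alkene carbon?

As drawn, the carbon end, C7, is joined to C6, the alkene carbon with the trifluoromethoxy group. The sulfur end, S4, is joined to C8, the alkene carbon with the two methyl groups.

What is new in the product?

The product is `C[C:8]1(C)[S:4][N:1]=[C:7](C(F)F)[C@H:6]1OC(F)(F)F`, and all atoms of both molecules stand in it. Its new feature is a five-membered ring of S4, N1, C7, C6 and C8. N1 and S4 carry no formal charge. C7 now bears N1 through a double bond, along with C6 and the difluoromethyl group. C8 now bears S4, C6 and the two methyl groups. C6 now bears C7, C8, its hydrogen and the trifluoromethoxy group, and it is drawn as a stereocentre.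

Counted from the separated molecules; in this class two molecules meet at the saddle point; all at B3LYP-D3(BJ)/def2-SVP in the gas phase, the geometries and harmonic frequencies too.

Vibrations keep half a quantum each even at absolute zero: the zero-point energy; its change on the way to the saddle point goes into the barrier.

This reaction's barrier: 4.3 kcal/mol in electronic energy, 4.9 kcal/mol with zero-point energy; the correction is +0.6 kcal/mol.

Four in five of 491 counted reactions of the class show a correction from +0.7 kcal/mol to +1.3 kcal/mol, median +1.0 kcal/mol.

For a further reaction of the class: its electronic barrier plus 1.0 kcal/mol, margin 0.3 kcal/mol: enough in at least four of five counted reactions.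

This reaction's own sum, 5.3 kcal/mol, misses the computed 4.9 kcal/mol by 0.4 kcal/mol: outside the margin.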